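Start with the groups on the reacting atoms in `C/[C:7]([CH:2]=[CH2:4])=[CH:3]\COC/[CH:1]=[CH:5]/C(F)(F)F>>C[C:7]1=[CH:2][CH2:4][C@@H:5](C(F)(F)F)[C@@H:1]2COC[C@H:3]12`. C5 carries the trifluoromethyl group and one hydrogen. Its alkene partner C1 carries one hydrogen and a methylene of the tether, and from there the chain runs through the ether oxygen and a second methylene to C3. C3 is one end of the diene and bears one hydrogen beside that tether methylene. The diene runs C3, C7, C2, C4: C7 bears a methyl group, C2 one hydrogen, and C4 is a bare methylene end. The reactant is one open chain with no ring in it, a diene and an alkene linked through three atoms.

In one step, C4-C5 forms and C3-C1 forms, joining the diene ends to the alkene carbons. C7-C3 drops to a single bond, C4-C2 drops to a single bond, C5-C1 drops to a single bond, and C2-C7 rises to a double bond.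

The product has a new six-membered carbon ring and a new five-membered ring holding the oxygen. C3 and C1 are the two atoms the rings share, and C5 now bears C4 as a new neighbour.

The numbers of 53 reactions of our own computing, each, as drawn, an intramolecular Diels-Alder reaction, stand together on a card (a summary in numbers, counted over reactions of one class) of this reaction's class; they all start from a triene whose diene and alkene are joined by an ether tether; where a reaction has more than one path, the card counts the one that gives a cis ring fusion. A barrier counts from the minimum at the reactant end of the path; all energies are electronic, at ωB97M-V/def2-TZVP//B3LYP-D3(BJ)/def2-SVP in the gas phase. The card's median barrier is 22.0 kcal/mol, and eight of ten of its barriers lie between 20.1 kcal/mol and 26.0 kcal/mol. With each member left out in turn, the median of the others misses its barrier by 2.1 kcal/mol on the mean and comes within two kcal/mol for 68% of them. This reaction's own estimate, made without it, is 22.1 kcal/mol. For this reaction the calculation gives a barrier of 20.5 kcal/mol. This reaction's barrier falls inside the span of eight of ten of the card's barriers. The estimate missed by 1.6 kcal/mol, too high; that is smaller than the card's mean error of 2.1 kcal/mol. The card tells the two forming bonds by their length: in each of its reactions the shorter one and the longer one; at the saddle point, the card has the shorter forming bond (C3-C1 here) between 2.12 Å and 2.23 Å in eight of ten reactions and estimates 2.18 Å; calculated: 2.21 Å; the card has the longer forming bond (C4-C5 here) between 2.26 Å and 2.42 Å in eight of ten reactions and estimates 2.33 Å; calculated: 2.37 Å.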